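Question: for the ring closure `O=C(O)[C@]1([NH+:9]=[CH2:6])C[CH-:1]1>>O=C(O)C12C[CH:1]1[CH2:6][NH:9]2`, follow the path from reactant to product and say where the transition state lies, how high the barrier is, and how the bond changes are spread along the path.

Start at the reactant end, with every bond still as drawn. The reactant `O=C(O)[C@]1([NH+:9]=[CH2:6])C[CH-:1]1` holds a three-membered carbon ring. One ring carbon is quaternary: it carries the carboxylic acid group and the nitrogen N9. N9 bears a formal positive charge and is doubly bonded to the terminal methylene carbon C6. The neighbouring ring carbon C1 bears a formal negative charge. Both charged centres therefore sit in one molecule, linked through the quaternary carbon.

The product `O=C(O)C12C[CH:1]1[CH2:6][NH:9]2` is neutral as drawn. C1 is now joined to C6, and N9 is an amine nitrogen with single bonds to C6 and to the quaternary carbon. Reading the two drawings against each other gives the list of changes. C1-C6 forms. C6-N9 drops to a single bond. The new bond closes a four-membered ring made of the quaternary carbon and the three labelled atoms, and this ring shares an edge with the three-membered one.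

What the drawings leave open can be put as questions. Where along the path does the transition state come? How long is C1-C6 there, and how much bond order does it already have? How high is the barrier? Do the changes come in one go or in separate phases?

Two conventions are needed for the answers. On the bonds, bond orders are Wiberg bond orders in the IAO basis. On the energies, what follows is electronic energy at B3LYP-D3(BJ)/def2-SVP in the gas phase wherever nothing else is named, with each barrier counted from the minimum at the reactant end of the path.

Begin with the shape of the path: in the calculation, along the path the bonds change in one stage. The quantity to watch is then the C1-C6 distance, with its bond order, at the top of the energy profile. The computed path locates that top as follows: 38% into the stretch of the path in which the bonds change, the electronic energy at B3LYP-D3(BJ)/def2-SVP in the gas phase stands at 11.3 kcal/mol above the minimum at the reactant end of the path; C1-C6 is 2.37 Å long (bond order 0.50). As for its position, judged by how far the bond changes have come, the transition state is early.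

The height of this point is the answer on the barrier. The path's own level yields an 11.3 kcal/mol barrier in electronic energy above the minimum at the reactant end of the path at B3LYP-D3(BJ)/def2-SVP in the gas phase. A single-point energy on the same geometries returns an 11.3 kcal/mol barrier in electronic energy above the minimum at the reactant end of the path at ωB97M-V/def2-TZVP//B3LYP-D3(BJ)/def2-SVP in the gas phase.

Where does the new bond pass the midpoint of its own change? The bond-order curve places it on the product side of the saddle point: C1-C6 reaches half of its change at 46% of the stretch of the path in which the bonds change.

It remains to look at the molecule beyond the saddle point, on the way to the bicyclic amine, again at the distance between C1 and C6 and at the energy relative to the start. There, 75% into the stretch of the path in which the bonds change, the electronic energy at B3LYP-D3(BJ)/def2-SVP in the gas phase stands at 4.2 kcal/mol below the minimum at the reactant end of the path; C1-C6 is 2.00 Å long (bond order 0.86).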